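Aldehyde groups stand at both ends of the open chain as drawn: `O=[CH:3]CC(O)(O)[CH:5]=[O:2]>>O=[C:3]1CC(O)(O)[CH:5]1[OH:2]`. By its class are meant the steps of two public data sets, computed anew, that share its pattern of bonds formed, broken and changed in order between the same elements.

The reactant is a chain of four carbons. At one end stands C3, which bears a carbonyl oxygen and the aldehyde hydrogen H3; its neighbour is a methylene group. At the other end stands C5, which bears one hydrogen and is doubly bonded to O2; its neighbour is a carbon with two hydroxyl groups on it. The methylene group and that diol carbon are bonded to each other, so two carbons lie between C3 and C5. Nothing else hangs on the chain, and the molecule carries no formal charges.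

Two bonds form and one breaks in this step, all among C3, C5, O2 and H3. The C3-H3 bond breaks. The O2-H3 bond forms, which puts the aldehyde hydrogen from one end of the chain on the oxygen at the other end. The C5-C3 bond forms between the two aldehyde carbons. The C5-O2 bond drops to a single bond. The carbonyl oxygen on C3 and the two hydroxyl groups stay as they are drawn. At the saddle point the reacting atoms make a ring of four atoms.

The product is a cyclobutanone: the new C5-C3 bond closes a ring of four carbons, C3 is now a ketone carbon, and C5 bears a hydroxyl group made up of O2 and the former H3.

Counted from the minimum at the reactant end of the path: electronic energies, gas phase, geometries from B3LYP-D3(BJ)/def2-SVP throughout. This step's barrier is 83.1 kcal/mol at B3LYP/def2-SVP and 82.7 kcal/mol at B3LYP-D3(BJ)/def2-SVP: it moves by -0.4 kcal/mol. The class's own record, 95 steps computed alike: a median move of -0.5 kcal/mol, eight of ten from -1.4 kcal/mol to 0.0 kcal/mol: this step lies inside that span. A small median move, -0.5 kcal/mol: what counts on a next step of this class computed alike is the allowance, 0.9 kcal/mol around the barrier at B3LYP/def2-SVP with the median added: it held in eight of ten or more of these steps. For this step the sum is 82.6 kcal/mol and the barrier at B3LYP-D3(BJ)/def2-SVP 82.7 kcal/mol: 0.1 kcal/mol apart, within the allowance; without the median added the miss is 0.4 kcal/mol; this step is one of the 95 steps counted.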